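Question: for the addition of `N#CCN=[N+]=[N-]` to `C=CC1CCC1`, which numbers can all be quoted as the barrier of one and the same saddle point?

Read the structures as drawn. In `N#CC[N:9]=[N+:8]=[N-:2]` three nitrogen atoms stand in a chain. N9 carries a methylene group that bears a cyano group, N8 in the middle has the positive formal charge, and the terminal N2 has the negative one. In `C1CC([CH:3]=[CH2:4])C1` the alkene carbon C3 carries a cyclobutyl ring, and C4 is an unsubstituted methylene end. The product `N#CC[N:9]1[N:8]=[N:2][CH2:4][C@H:3]1C1CCC1` is a ring of five atoms. N9-C3 forms and N2-C4 forms, and C3-C4 and N8-N9 each drop to a single bond. The substituted nitrogen thus ends up next to the carbon that bears the cyclobutyl ring. At the saddle point the reacting atoms form a ring of five atoms.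

How high is the climb to that saddle point? How does the number depend on the kind of energy, and how on the level of theory? A convention comes before any value: unless something else is named, an energy here is an electronic energy at ωB97M-V/def2-TZVP on geometries from B3LYP-D3(BJ)/def2-SVP in the gas phase, and a barrier is counted from the separated molecules.

On that footing the calculation finds a barrier of 16.7 kcal/mol in electronic energy above the separated molecules at ωB97M-V/def2-TZVP//B3LYP-D3(BJ)/def2-SVP in the gas phase. With the vibrational ground state included, the same saddle point has a barrier of 18.0 kcal/mol in electronic energy with zero-point energy above the separated molecules at ωB97M-V/def2-TZVP//B3LYP-D3(BJ)/def2-SVP in the gas phase. The thermal terms come next, and going from electronic energy to enthalpy at B3LYP-D3(BJ)/def2-SVP in the gas phase moves the barrier, counted from the separated molecules, by 0.6 kcal/mol, which counts as about the same. The step to free energy is the next one: going from electronic energy to free energy (harmonic, 1 atm) at B3LYP-D3(BJ)/def2-SVP in the gas phase raises the barrier, counted from the separated molecules, by 14.1 kcal/mol. This leads to a barrier of 30.8 kcal/mol in free energy (harmonic, 1 atm) above the separated molecules at ωB97M-V/def2-TZVP//B3LYP-D3(BJ)/def2-SVP in the gas phase.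

Soft vibrations can be handled in another way. In the treatment after Grimme, the entropy of each vibration lies between that of a harmonic oscillator and that of a free rotor, closer to the rotor the softer the vibration is, while zero-point energy and enthalpy stay harmonic. The result for this addition is a barrier of 31.5 kcal/mol in free energy (low modes after Grimme, 1 atm) above the separated molecules at ωB97M-V/def2-TZVP//B3LYP-D3(BJ)/def2-SVP in the gas phase. A change of standard state then yields a barrier of 29.6 kcal/mol in free energy (low modes after Grimme, 1 M) above the separated molecules at ωB97M-V/def2-TZVP//B3LYP-D3(BJ)/def2-SVP in the gas phase.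

What do other levels of theory make of the same geometries? Side by side, keeping the structures of the saddle point and of the minima on both sides as B3LYP-D3(BJ)/def2-SVP gave them, the barrier in electronic energy above the separated molecules in the gas phase is 10.1 kcal/mol at B3LYP-D3(BJ)/def2-SVP, 16.2 kcal/mol at B3LYP/6-31G(d), 18.0 kcal/mol at ωB97X-D/def2-TZVP and 16.7 kcal/mol at ωB97M-V/def2-TZVP. Against the level of the geometry itself, going from B3LYP-D3(BJ)/def2-SVP to B3LYP/6-31G(d)//B3LYP-D3(BJ)/def2-SVP, in electronic energy in the gas phase, raises the barrier, counted from the separated molecules, by 6.2 kcal/mol. Likewise, going from B3LYP-D3(BJ)/def2-SVP to ωB97X-D/def2-TZVP//B3LYP-D3(BJ)/def2-SVP, in electronic energy in the gas phase, raises the barrier, counted from the separated molecules, by 7.9 kcal/mol.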